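In the reactant `[H]/[N:7]=[N:6]/[C:8](=C)[CH2:4]C` the carbon C8 carries three neighbours: the nitrogen N6 of the diazene unit, a terminal methylene group joined by a double bond, and the methylene carbon C4 of an ethyl group. N6 is doubly bonded to N7, and N7 bears the only hydrogen on nitrogen. C4 is therefore one atom away from N6, with C8 between them.

What has to happen to reach the product `[H]/[N:7]=[N+:6](/[C-:8]=C)[CH2:4]C`? The ethyl group leaves carbon and arrives on nitrogen. C4-C8 breaks and C4-N6 forms. As drawn, N6 ends with a formal positive charge and three neighbours, while C8 ends with a formal negative charge and two neighbours, N6 and the methylene carbon. The whole step is `[H]/[N:7]=[N:6]/[C:8](=C)[CH2:4]C>>[H]/[N:7]=[N+:6](/[C-:8]=C)[CH2:4]C`.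

Which atoms take part at the saddle point? C4 moves from C8 to the adjacent N6, and these three reacting atoms form a ring of three atoms at the saddle point. No other atom changes its partners.

How is such a step to be priced, and from where is the climb counted? The saddle point and the minima on either side of it were optimised at one level only, and every other level is a single point on those structures. By convention, energies are given in electronic energy at B3LYP-D3(BJ)/def2-SVP in the gas phase, unless something else is named, and a barrier is counted from the minimum at the reactant end of the path.

How high is the climb at the geometry's own level, and what do the other levels make of it? Does the number move when the level changes, and in which direction? For this migration of the ethyl group, with the saddle point and the minima on both sides kept as optimised at B3LYP-D3(BJ)/def2-SVP, the barrier in electronic energy above the minimum at the reactant end of the path in the gas phase comes to 83.0 kcal/mol at B3LYP-D3(BJ)/def2-SVP, 82.9 kcal/mol at B3LYP/def2-SVP, 88.1 kcal/mol at M06-2X/def2-TZVP and 90.2 kcal/mol at ωB97M-V/def2-TZVP.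

Where does the path end in energy? The product carries two formal charges that the reactant lacks. At the geometry's own level the calculation gives a reaction energy in electronic energy between the minima at the two ends of the path at B3LYP-D3(BJ)/def2-SVP in the gas phase that comes to 45.3 kcal/mol. The next level in the series gives a reaction energy in electronic energy between the minima at the two ends of the path at B3LYP/def2-SVP//B3LYP-D3(BJ)/def2-SVP in the gas phase that comes to 45.1 kcal/mol. Going on to the next level name, the calculation gives a reaction energy in electronic energy between the minima at the two ends of the path at M06-2X/def2-TZVP//B3LYP-D3(BJ)/def2-SVP in the gas phase that comes to 48.2 kcal/mol. The remaining level gives a reaction energy in electronic energy between the minima at the two ends of the path at ωB97M-V/def2-TZVP//B3LYP-D3(BJ)/def2-SVP in the gas phase that comes to 49.8 kcal/mol.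

By how much does each of the other levels displace the barrier from the value at the geometry's own level? Taking the levels in the same order, set against B3LYP-D3(BJ)/def2-SVP, B3LYP/def2-SVP//B3LYP-D3(BJ)/def2-SVP moves the barrier, counted from the minimum at the reactant end of the path, by 0.1 kcal/mol, which counts as about the same, both in electronic energy in the gas phase. For the level that comes next, set against B3LYP-D3(BJ)/def2-SVP, M06-2X/def2-TZVP//B3LYP-D3(BJ)/def2-SVP raises the barrier, counted from the minimum at the reactant end of the path, by 5.1 kcal/mol, both in electronic energy in the gas phase. For the remaining level, set against B3LYP-D3(BJ)/def2-SVP, ωB97M-V/def2-TZVP//B3LYP-D3(BJ)/def2-SVP raises the barrier, counted from the minimum at the reactant end of the path, by 7.2 kcal/mol, both in electronic energy in the gas phase.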